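The bonds to be made and broken can be read from the labelled reaction `O=[C:3]=[CH:1]Cl.CC[C:8](C)=[C:6]=O>>CC[C@@:8]1(C)[C:3](=O)[C@H:1](Cl)[C:6]1=O`. As drawn, from left to right, this step is a [2+2] cycloaddition of two ketenes to a cyclobutane-1,3-dione. The left side holds two separate molecules, each a chain of two carbons and one oxygen joined by two consecutive double bonds. One is chloroketene: C3 is double-bonded to its oxygen and to C1, and C1 carries one hydrogen and one chlorine atom. The other is ethylmethylketene: C6 is double-bonded to its oxygen and to C8, and C8 carries a methyl group and an ethyl group. The right side holds one molecule built on a four-membered ring of carbon atoms. The new bond C1-C6 links the chlorine-bearing carbon of chloroketene to the oxygen-bearing carbon of ethylmethylketene. The new bond C3-C8 links the oxygen-bearing carbon of chloroketene to the alkyl-bearing carbon of ethylmethylketene. C1-C3 drops to a single bond, and C8-C6 drops to a single bond. C3 and C6 are now ring ketone carbons, opposite each other across the ring. C8 is bonded to four carbon atoms, and both C1 and C8 are drawn as stereocentres. One set of geometries, optimised at B3LYP-D3(BJ)/def2-SVP, serves both levels; reaction energies are differences between the separate, relaxed molecules of the two sides; electronic energies in the gas phase are used throughout. This step's reaction energy reads -34.7 kcal/mol at B3LYP-D3(BJ)/def2-SVP and -28.4 kcal/mol at B3LYP-D3(BJ)/def2-TZVP: the reaction energy shifts by +6.3 kcal/mol. Over 52 counted steps of this class, the shift has its median at +6.9 kcal/mol; +6.0 kcal/mol to +8.0 kcal/mol holds eight of ten; this step, one of those counted, lies inside that span. With a further step of this class in hand, add 6.9 kcal/mol to the value at B3LYP-D3(BJ)/def2-SVP, and the result estimates its reaction energy at B3LYP-D3(BJ)/def2-TZVP, usually to within 1.1 kcal/mol (how far the span above reaches from its median); it is the shift's spread that the margin measures: how near either level comes to the true value is another matter. Worked on this step, -34.7 kcal/mol plus 6.9 kcal/mol makes -27.8 kcal/mol; the value computed at B3LYP-D3(BJ)/def2-TZVP is -28.4 kcal/mol, 0.6 kcal/mol away, inside the margin.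

How often such an estimate holds was counted on some computed cases of the class; for further cases it may hold less often.

On the same geometries the more reliable ωB97M-V/def2-TZVP gives this step a reaction energy of -35.0 kcal/mol.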